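Notes on a one-group swap. As drawn: `N#Cc1cccc([C:9]#[N+:6][O-:2])c1.C[C:1]#[C:8]Br>>C[c:1]1[o:2][n:6][c:9](-c2cccc(C#N)c2)[c:8]1Br`. The nitrile oxide is `N#Cc1cccc([C:9]#[N+:6][O-:2])c1`, with an aryl ring carrying a cyano group on C9, and N6 sits between C9 and O2. The alkyne of the bromo member is `C[C:1]#[C:8]Br`, and that of the hydroxymethyl member is `C[C:1]#[C:8]CO`. In both alkynes C1 carries a methyl group and C8 carries the group that varies. Two bonds form: C9-C8 forms and O2-C1 forms. The drawn product has a five-membered ring made of C1, O2, N6, C9 and C8. The changed group sits directly on C8, an atom that gains a bond to C9.

From these structures alone the forecaster reasoned that bromine on C8 would pull electron density and also donate weakly from its lone pairs. It expected the net effect to make C8 the more nucleophilic end toward the electrophilic C9. It also expected the long and soft carbon-bromine bond to lower the energy needed to bend the alkyne. The forecaster judged that a hydroxymethyl group would act much like a plain methyl and would do little for C8. The hydroxyl might reach toward O2, but the forecaster expected that payback to be smaller than the help from bromine. The forecaster concluded that the bromo member would have the lower barrier, and it guessed a figure for the gap.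

Convention for the energies: unless something else is named, barriers are counted from the separated molecules and given in electronic energy, in the gas phase, at ωB97M-V/def2-TZVP//B3LYP-D3(BJ)/def2-SVP. Now the barriers. The blind forecast that the bromo member would have the lower barrier does not hold: the barrier in electronic energy above the separated molecules at ωB97M-V/def2-TZVP//B3LYP-D3(BJ)/def2-SVP in the gas phase for the hydroxymethyl member, 13.8 kcal/mol, is lower than that for the bromo member, 15.1 kcal/mol. On the size of the gap, the blind forecast of 1.5 kcal/mol for the gap by which the bromo member would lie below the other, both barriers taken in electronic energy above the separated molecules at ωB97M-V/def2-TZVP//B3LYP-D3(BJ)/def2-SVP in the gas phase, came out 2.8 kcal/mol too large. From one member to the other, the barrier in electronic energy above the separated molecules at ωB97M-V/def2-TZVP//B3LYP-D3(BJ)/def2-SVP in the gas phase of the hydroxymethyl member lies 1.3 kcal/mol below that of the bromo member.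

Now each transition state, the two members side by side. The group stands on C8. The bond to ask about is C9-C8, then O2-C1 at the other carbon of the alkyne. The bond orders are of Wiberg's kind, in the IAO basis and the charges are IAO charges, at B3LYP-D3(BJ)/def2-SVP. At the saddle points, the two members are about the same in the C9-C8 distance, the O2-C1 distance, the charge on C9, the charge on O2 and the charge on C1, all at the transition state. The atom left to look at is C8 itself. The charge on C8 at the transition state of the bromo member, -0.24 e, is more negative than that at the transition state of the hydroxymethyl member, -0.13 e. For the position along the path, the transition state is early in both members.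

The step ends at `Cc1onc(-c2cccc(C#N)c2)c1Br` for the bromo member and at `Cc1onc(-c2cccc(C#N)c2)c1CO` for the hydroxymethyl member. Over the whole step, the reaction energy in electronic energy between the separate, relaxed molecules of the two sides at ωB97M-V/def2-TZVP//B3LYP-D3(BJ)/def2-SVP in the gas phase for the hydroxymethyl member, -87.4 kcal/mol, is higher than that for the bromo member, -88.9 kcal/mol. Last thing to keep beside the gap above: the barrier in electronic energy above the separated molecules at B3LYP-D3(BJ)/def2-SVP in the gas phase for the bromo member, 11.3 kcal/mol, is higher than that for the hydroxymethyl member, 8.1 kcal/mol.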